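Let us put the step on the board: `O=[N+]([O-])[C:8](/[CH:5]=[CH:9]/CCC[CH:1]=[CH2:3])=[CH2:2]>>O=[N+]([O-])[C:8]1=[CH:5][C@@H:9]2CCC[C@H:1]2[CH2:3][CH2:2]1`. C8 carries the nitro group and is bonded to C2, a methylene end, and to C5. C5 is doubly bonded to C9, and a chain of three methylene groups runs from C9 to C1. C1 is doubly bonded to C3, the other methylene end. Two new bonds are drawn, C9-C1 and C2-C3. C9-C5, C8-C2 and C1-C3 each drop to a single bond, and C5-C8 rises to a double bond. The product as drawn has a five-membered ring fused to a six-membered ring, and the nitro group sits on the double bond of the six-membered ring.

As drawn, from left to right, this step is an intramolecular Diels-Alder reaction. In the saddle point that we are looking at, the ring fusion is trans.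

So how high is the climb to that saddle point? And when we say "the barrier", which number do we mean: what happens to it when we change the kind of energy, and what happens when we change the level?

We need a convention to begin with: the level is ωB97M-V/def2-TZVP//B3LYP-D3(BJ)/def2-SVP in the gas phase, the energies are given in electronic energy and a barrier is counted from the reactant at its lowest located minimum, unless something else is named. On that convention the calculation finds a 22.0 kcal/mol barrier above the reactant at its lowest located minimum, in electronic energy at ωB97M-V/def2-TZVP//B3LYP-D3(BJ)/def2-SVP in the gas phase.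

Now we walk through the kinds of energy. Zero-point energy comes next, and with it we have a 22.9 kcal/mol barrier above the reactant at its lowest located minimum, in electronic energy with zero-point energy at ωB97M-V/def2-TZVP//B3LYP-D3(BJ)/def2-SVP in the gas phase. For enthalpy we write down a 21.7 kcal/mol barrier above the reactant at its lowest located minimum, in enthalpy at ωB97M-V/def2-TZVP//B3LYP-D3(BJ)/def2-SVP in the gas phase. Turning to free energy, we arrive at a 25.9 kcal/mol barrier above the reactant at its lowest located minimum, in free energy (harmonic, 1 atm) at ωB97M-V/def2-TZVP//B3LYP-D3(BJ)/def2-SVP in the gas phase. Treating the low modes differently brings us to a 24.7 kcal/mol barrier above the reactant at its lowest located minimum, in free energy (low modes after Grimme, 1 atm) at ωB97M-V/def2-TZVP//B3LYP-D3(BJ)/def2-SVP in the gas phase.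

A standard state is the reference concentration of a dissolved species, the one to which its free energy is referred. With that reference changed, we note a 25.9 kcal/mol barrier above the reactant at its lowest located minimum, in free energy (harmonic, 1 M) at ωB97M-V/def2-TZVP//B3LYP-D3(BJ)/def2-SVP in the gas phase. The same change, applied to the low-mode treatment, gives a 24.7 kcal/mol barrier above the reactant at its lowest located minimum, in free energy (low modes after Grimme, 1 M) at ωB97M-V/def2-TZVP//B3LYP-D3(BJ)/def2-SVP in the gas phase.

Let us now keep the geometries and change the level. With the saddle point and the minima on both sides kept as optimised at B3LYP-D3(BJ)/def2-SVP, the barrier in electronic energy above the reactant at its lowest located minimum in the gas phase comes to 17.1 kcal/mol at B3LYP-D3(BJ)/def2-SVP, 19.1 kcal/mol at B3LYP-D3(BJ)/def2-TZVP, 19.1 kcal/mol at M06-2X/6-31G(d), 21.0 kcal/mol at ωB97X-D/def2-SVP and 22.0 kcal/mol at ωB97M-V/def2-TZVP. We can also take the levels one at a time, starting from the level of the geometries. Going from B3LYP-D3(BJ)/def2-SVP to B3LYP-D3(BJ)/def2-TZVP//B3LYP-D3(BJ)/def2-SVP, in electronic energy in the gas phase, raises the barrier, counted from the reactant at its lowest located minimum, by 2.0 kcal/mol. Likewise, going from B3LYP-D3(BJ)/def2-SVP to M06-2X/6-31G(d)//B3LYP-D3(BJ)/def2-SVP, in electronic energy in the gas phase, raises the barrier, counted from the reactant at its lowest located minimum, by 2.0 kcal/mol. And going from B3LYP-D3(BJ)/def2-SVP to ωB97X-D/def2-SVP//B3LYP-D3(BJ)/def2-SVP, in electronic energy in the gas phase, raises the barrier, counted from the reactant at its lowest located minimum, by 3.9 kcal/mol.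

Where does the step lead? The calculation has a reaction energy that comes to -38.4 kcal/mol between the minima at the two ends of the path, in electronic energy at B3LYP-D3(BJ)/def2-SVP in the gas phase. The step ends with a reaction energy that comes to -41.5 kcal/mol between the minima at the two ends of the path, in electronic energy at ωB97M-V/def2-TZVP//B3LYP-D3(BJ)/def2-SVP in the gas phase.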